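Two bonds have to break in `CC(C)(C)[C:8]1=[C:9](C)[N:3](C)[C:6](=[O:1])[C:2]1=O>>CC(C)(C)[C:8](/[C:9](C)=[N:3]/C)=[C:2]=O.[C-:6]#[O+:1]`, N3-C6 and C6-C2, and no pair of atoms unconnected on the left is joined on the right.

The step drawn here, read from left to right, is a loss of carbon monoxide from a pyrrole-2,3-dione to an imidoylketene.

The left side is a single molecule, a five-membered ring of N3, C6, C2, C8 and C9. C6 carries O1 as a carbonyl oxygen, and C2 carries a second carbonyl oxygen that has no label. C8-C9 is the ring's one carbon-carbon double bond. A methyl group stands on N3, another on C9, and a tert-butyl group on C8.

The right side holds two molecules. One of them is carbon monoxide, made of C6 and O1 alone, with a negative formal charge drawn on C6 and a positive one on O1. C6-O1, drawn double in the ring, is drawn triple here. The other is the open chain that remains of the ring, with N3 at one end and C2 at the other. C2-C8 rises to a double bond, and C2, with its oxygen, is the middle carbon of a ketene unit. C8-C9 drops to a single bond. N3-C9 rises to a double bond.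

In this class one molecule becomes two; geometries, harmonic frequencies and energies are all computed at B3LYP-D3(BJ)/def2-SVP in the gas phase; a reaction energy here is the product side's energy less the reactant side's, taken between the separate, relaxed molecules of the two sides; 298.15 K, every species an ideal gas at 1 atm. The correction of this step is -16.5 kcal/mol: its reaction energy is 41.0 kcal/mol in electronic energy and 24.5 kcal/mol in free energy. The entropy term alone comes to -13.1 kcal/mol: two molecules move and turn freely where one did, and what was vibration is now free motion; beside the entropy term stands -3.4 kcal/mol of zero-point energy and thermal enthalpy. Class aside, over 8,144 computed steps in which one molecule becomes two, none larger than 24 non-hydrogen atoms, around a median of -15.1 kcal/mol, four in five of the corrections lie from -17.1 kcal/mol to -13.3 kcal/mol; so a step of no known class is estimated by its electronic reaction energy less 15.1 kcal/mol, with 2.0 kcal/mol as the margin. The margin is too narrow for some kinds of splitting, though, which take off about 18 kcal/mol. In this class by itself 226 steps are counted: a median correction of -16.5 kcal/mol, with four in five from -17.0 kcal/mol to -15.8 kcal/mol; this step lies inside that range. The finer rule puts the reaction energy in free energy of a further step of the class at its electronic reaction energy less 16.5 kcal/mol, margin 0.7 kcal/mol (how far that range reaches from its median); a margin here is on the correction alone, not on the reaction energy's own accuracy. On this step the coarser rule gives 25.9 kcal/mol against 24.5 kcal/mol computed: 1.4 kcal/mol apart, inside the coarser rule's margin of 2.0 kcal/mol. With the class's median, 41.0 kcal/mol less 16.5 kcal/mol, the estimate for this step, 24.5 kcal/mol, meets the computed value to the tenth; here the class's rule comes nearer. For steps of this kind the more reliable ωB97M-V/def2-TZVP puts the electronic reaction energy about 11 kcal/mol lower than B3LYP-D3(BJ)/def2-SVP does, which would make it about +30 kcal/mol for this step.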